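Which bonds change in this step, and how high is its barrier in two kinds of calculation? In `C/[C:6](C(=[OH+])[CH:1]=[CH2:2])=[CH:4]\C(F)(F)F>>C[C:6]1=C(O)[CH+:1][CH2:2][C@@H:4]1C(F)(F)F`, a methyl group sits on C6, and C4 bears a trifluoromethyl group and one hydrogen. As drawn, from left to right, this step is a Nazarov cyclisation. The reactant is a cation built on an open chain of five carbons, running C2, C1, the oxygen-bearing carbon, C6, C4. The oxygen on that carbon bears one hydrogen and the positive formal charge, so the reactant is a ketone protonated on oxygen. To one side of the oxygen-bearing carbon stands a vinyl group, with C1 holding one hydrogen and C2 a methylene end. To the other side stands the trisubstituted double bond C6-C4, its C6 joined directly to the oxygen-bearing carbon. The reacting ends of the chain are therefore C2 and C4, each a carbon of a double bond and neither bonded to the other in the reactant. In the step, C2-C4 forms as a new bond between these two ends. C2-C1 drops to a single bond, and C6-C4 drops to a single bond in the same step. The product holds a five-membered carbocycle made of the five chain carbons. In it C4 is a stereocentre with a hydrogen and the trifluoromethyl group, the oxygen-bearing carbon has a hydroxy group and a double bond to C6, and C1 now carries the positive formal charge. Both barriers are electronic energies in the gas phase, counted from the reactant at its lowest located minimum, on geometries from B3LYP-D3(BJ)/def2-SVP. This step's barrier reads 14.2 kcal/mol at B3LYP-D3(BJ)/def2-SVP and 14.5 kcal/mol at B3LYP-D3(BJ)/def2-TZVP, a move by +0.3 kcal/mol. Among the 130 steps of its class computed alike the median move is -0.4 kcal/mol; between -1.5 kcal/mol and +0.2 kcal/mol lie eight of ten: this step lies over the upper end of that span. Between B3LYP-D3(BJ)/def2-SVP and B3LYP-D3(BJ)/def2-TZVP the class's median move is small, -0.4 kcal/mol: on a next step of this class computed alike it is the allowance that counts: 1.1 kcal/mol around the barrier at B3LYP-D3(BJ)/def2-SVP with the median added, as in eight of ten or more of these steps. This step's own sum, 13.8 kcal/mol, misses its barrier at B3LYP-D3(BJ)/def2-TZVP by 0.7 kcal/mol: within the allowance; the allowance is the longer of the span's two sides, so a step beyond the span's nearer end can still lie within the allowance; with nothing added the two barriers lie 0.3 kcal/mol apart; this step is itself among the 130 steps counted.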